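`C[C@H:2]1[S:4][CH:3]=[C:7]1Cl`

A: S4-C2 is the bond to break in `C[C@H:2]1[S:4][CH:3]=[C:7]1Cl>>C/[CH:2]=[C:7](\Cl)[CH:3]=[S:4]`, and the drawing shows no bond forming.

B: What else differs between the two sides of the drawing?

A: C3-C7 drops to a single bond. C7-C2 rises to a double bond. S4-C3 rises to a double bond.

B: Read me the two ends, atom by atom.

A: The reactant `C[C@H:2]1[S:4][CH:3]=[C:7]1Cl` is a four-membered ring, and the product `C/[CH:2]=[C:7](\Cl)[CH:3]=[S:4]` is an open chain. In the reactant the ring runs from C2 to S4, on to C3, on to C7 and back to C2. In the product the chain runs from the methyl carbon through C2, C7 and C3 to S4. S4 is bonded to C2 and C3 in the reactant, and to C3 alone in the product.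

B: Where do the substituents stand?

A: C2 bears the methyl group and one hydrogen on both sides. C7 bears the chlorine on both sides, and C3 bears one hydrogen on both sides.

B: And the configuration at C2?

A: C2 is drawn with a defined configuration in the reactant. In the product it is a doubly bonded carbon.

B: Then name the step.

A: The step drawn here, read from left to right, is a four-electron ring opening of a 2H-thiete.

B: What conventions apply to the numbers we follow along the path?

A: The level is B3LYP-D3(BJ)/def2-SVP in the gas phase, the energies are given in electronic energy and a barrier is counted from the minimum at the reactant end of the path, unless something else is named. By bond order is meant the Wiberg bond order in the IAO basis. Along the path the bonds change in one stage.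

B: Which bond do we watch along the path?

A: Watch S4-C2: the point at 24% of the stretch of the path in which the bonds change has an electronic energy at B3LYP-D3(BJ)/def2-SVP in the gas phase of 15.8 kcal/mol above the minimum at the reactant end of the path, with 2.22 Å for S4-C2 (bond order 0.83).

B: How high is the barrier?

A: The calculation gives a barrier of 22.1 kcal/mol above the minimum at the reactant end of the path, in electronic energy at B3LYP-D3(BJ)/def2-SVP in the gas phase. Beside it stands a barrier of 28.3 kcal/mol above the minimum at the reactant end of the path, in electronic energy at ωB97M-V/def2-TZVP//B3LYP-D3(BJ)/def2-SVP in the gas phase.

B: Where does the transition state lie?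

A: Early or late is judged here by the bond order: the breaking bond has come 48% of its way at the transition state (early under 40%, late over 60%), which makes it central; the place on the way, in per cent of the stretch, is a second measure.

B: At what place on the stretch does S4-C2 reach the middle of its change?

A: S4-C2 reaches half of its change at 56% of the stretch of the path in which the bonds change.

B: What do the atoms show further along?

A: Take S4-C2 again: the point at 55% of the stretch of the path in which the bonds change has an electronic energy at B3LYP-D3(BJ)/def2-SVP in the gas phase of 22.1 kcal/mol above the minimum at the reactant end of the path, with 2.49 Å for S4-C2 (bond order 0.56). From the point at 55% of that stretch the energy has 29.4 kcal/mol yet to fall to the minimum at the product end of the path. The step has a reaction energy of -7.3 kcal/mol between the minima at the two ends of the path, in electronic energy at B3LYP-D3(BJ)/def2-SVP in the gas phase.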